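Let us put the step on the board as drawn: `FC(F)(F)/[CH:4]=[CH:6]/[CH:5]=[CH2:2].C[C:1]#[C:9]C#N>>C[C:1]1=[C:9](C#N)[CH2:2][CH:5]=[CH:6][C@@H:4]1C(F)(F)F`. The trifluoromethyl group sits on C4, one end of the diene `[CH2:2]=[CH:5]/[CH:6]=[CH:4]/C(F)(F)F`, and the other end, C2, is a plain methylene end. On the alkyne `C[C:1]#[C:9]C#N`, a methyl group sits on C1 and a cyano group sits on C9. Reading across the arrow, C4-C1 forms and C2-C9 forms, so a new ring closes. The first of these new bonds joins the carbon with the trifluoromethyl group to the carbon with the methyl group. The other joins the methylene end to the carbon with the cyano group. The product `C[C:1]1=[C:9](C#N)[CH2:2][CH:5]=[CH:6][C@@H:4]1C(F)(F)F` holds a ring of six atoms: C1, C9, C2, C5, C6 and C4. Within it, C5-C6 rises to a double bond, while C2-C5 and C6-C4 drop to single bonds. C9-C1 is drawn triple on the left and double on the right.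

The step drawn here, read from left to right, is a Diels-Alder reaction with an alkyne as the dienophile.

Three things are open for us. How high does the saddle point lie above the separated molecules? How much energy lies between the two sides of the step? And how far do these two numbers differ from one level to another?

The saddle point and the minima on both sides were optimised at B3LYP-D3(BJ)/def2-SVP, and every other level here is a single point on those geometries. Unless something else is named, an energy here is an electronic energy at B3LYP-D3(BJ)/def2-SVP in the gas phase and a barrier is counted from the separated molecules.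

For the climb to the saddle point, the calculation gives a barrier of 18.2 kcal/mol in electronic energy above the separated molecules at B3LYP-D3(BJ)/def2-SVP in the gas phase. Across the whole step we have a reaction energy that comes to -61.8 kcal/mol in electronic energy between the separate, relaxed molecules of the two sides at B3LYP-D3(BJ)/def2-SVP in the gas phase.

Now we take the other levels one at a time, and those that share this basis set come first. We begin with B3LYP/def2-SVP. The saddle point now stands at a barrier of 27.9 kcal/mol in electronic energy above the separated molecules at B3LYP/def2-SVP//B3LYP-D3(BJ)/def2-SVP in the gas phase. The two sides are separated by a reaction energy that comes to -52.0 kcal/mol in electronic energy between the separate, relaxed molecules of the two sides at B3LYP/def2-SVP//B3LYP-D3(BJ)/def2-SVP in the gas phase. From B3LYP-D3(BJ)/def2-SVP to B3LYP/def2-SVP//B3LYP-D3(BJ)/def2-SVP the barrier, counted from the separated molecules, rises by 9.7 kcal/mol; both barriers are in electronic energy in the gas phase.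

Next on the board is ωB97X-D/def2-SVP. Here the step has a barrier of 22.4 kcal/mol in electronic energy above the separated molecules at ωB97X-D/def2-SVP//B3LYP-D3(BJ)/def2-SVP in the gas phase. Its two ends give a reaction energy that comes to -69.2 kcal/mol in electronic energy between the separate, relaxed molecules of the two sides at ωB97X-D/def2-SVP//B3LYP-D3(BJ)/def2-SVP in the gas phase. From B3LYP-D3(BJ)/def2-SVP to ωB97X-D/def2-SVP//B3LYP-D3(BJ)/def2-SVP the barrier, counted from the separated molecules, rises by 4.2 kcal/mol; both barriers are in electronic energy in the gas phase.

Then we change the basis set as well, with PBE0-D3(BJ)/def2-TZVP. For the saddle point we write down a barrier of 20.0 kcal/mol in electronic energy above the separated molecules at PBE0-D3(BJ)/def2-TZVP//B3LYP-D3(BJ)/def2-SVP in the gas phase. Beside it goes a reaction energy that comes to -65.4 kcal/mol in electronic energy between the separate, relaxed molecules of the two sides at PBE0-D3(BJ)/def2-TZVP//B3LYP-D3(BJ)/def2-SVP in the gas phase. From B3LYP-D3(BJ)/def2-SVP to PBE0-D3(BJ)/def2-TZVP//B3LYP-D3(BJ)/def2-SVP the barrier, counted from the separated molecules, rises by 1.8 kcal/mol; both barriers are in electronic energy in the gas phase.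

The remaining level is M06-2X/6-31G(d). Our saddle point carries a barrier of 20.4 kcal/mol in electronic energy above the separated molecules at M06-2X/6-31G(d)//B3LYP-D3(BJ)/def2-SVP in the gas phase. For the whole step we note a reaction energy that comes to -66.1 kcal/mol in electronic energy between the separate, relaxed molecules of the two sides at M06-2X/6-31G(d)//B3LYP-D3(BJ)/def2-SVP in the gas phase. From B3LYP-D3(BJ)/def2-SVP to M06-2X/6-31G(d)//B3LYP-D3(BJ)/def2-SVP the barrier, counted from the separated molecules, rises by 2.2 kcal/mol; both barriers are in electronic energy in the gas phase.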